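Question: for the shift of a hydrogen from carbon to nitrogen in `Oc1[cH:4][cH:7][nH:5]c1`, what does the barrier come to at each of three levels of theory when one set of structures is kept?

The bond that has to be made is N5-H7, a new bond from the ring nitrogen to the hydrogen. The bond that has to go is C7-H7, which breaks. With labels the step reads `Oc1c[nH:5][cH:7][cH:4]1>>OC1=C[NH2+:5][C-:7]=[CH:4]1`. In the reactant `Oc1c[nH:5][cH:7][cH:4]1`, H7 sits on C7, and C7 is joined directly to N5, so the hydrogen moves between two neighbouring atoms of a five-membered ring. In the product `OC1=C[NH2+:5][C-:7]=[CH:4]1`, N5 carries two hydrogens and a formal positive charge, while C7 has no hydrogen left and carries a formal negative charge. The hydroxyl group stands on a ring carbon that takes no part in the transfer.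

At the saddle point, H7, C7 and N5 form a three-membered ring of reacting atoms; the remaining labelled atom, C4, lies outside it.

The saddle point and the minima on both sides were optimised at B3LYP-D3(BJ)/def2-SVP in the gas phase. Every other level enters as a single point on those structures. Two things are open. How high is the climb from the reactant to this saddle point? And by how much does that number differ at the other two levels?

A convention is needed for the energies: unless something else is named, an energy here is an electronic energy at B3LYP-D3(BJ)/def2-SVP in the gas phase, and a barrier is counted from the minimum at the reactant end of the path.

The shifts are told ahead of the barriers themselves. With the dispersion correction left out, going from B3LYP-D3(BJ)/def2-SVP to B3LYP/def2-SVP//B3LYP-D3(BJ)/def2-SVP, in electronic energy in the gas phase, moves the barrier, counted from the minimum at the reactant end of the path, by 0.3 kcal/mol, which counts as about the same. For the remaining level, going from B3LYP-D3(BJ)/def2-SVP to M06-2X/def2-TZVP//B3LYP-D3(BJ)/def2-SVP, in electronic energy in the gas phase, lowers the barrier, counted from the minimum at the reactant end of the path, by 1.8 kcal/mol.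

Now the barriers, in the same order of levels: keeping the structures of the saddle point and of the minima on both sides as B3LYP-D3(BJ)/def2-SVP gave them, the barrier in electronic energy above the minimum at the reactant end of the path in the gas phase is 87.4 kcal/mol at B3LYP-D3(BJ)/def2-SVP, 87.8 kcal/mol at B3LYP/def2-SVP and 85.6 kcal/mol at M06-2X/def2-TZVP.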